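Start with what is drawn. The chloro case is `Fc1ccccc1[C:5]#[N+:7][S-:3].Cl[C:4]#[CH:8]>>Fc1ccccc1-[c:5]1[n:7][s:3][c:4](Cl)[cH:8]1`, and the methoxymethyl case is `Fc1ccccc1[C:5]#[N+:7][S-:3].COC[C:4]#[CH:8]>>COC[c:4]1[s:3][n:7][c:5](-c2ccccc2F)[cH:8]1`. Both use the same nitrile sulfide, `Fc1ccccc1[C:5]#[N+:7][S-:3]`, with a fluorinated benzene ring on C5 and sulfur, S3, at the far end through N7. Its partner is a terminal alkyne with C4 triple-bonded to C8, and C8 carries hydrogen. Two new bonds form, C5-C8 and S3-C4. The chloro product, `Fc1ccccc1-[c:5]1[cH:8][c:4](Cl)[s:3][n:7]1`, has a five-membered ring with sulfur and nitrogen side by side. One thing is changed: the group on C4, chlorine in one member and a methoxymethyl group in the other. That group sits directly on an atom that takes a new bond.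

The forecaster reasoned that the sulfur end would act as the nucleophile. It expected an electron-poor alkyne to help, especially with C4 as the more positive alkyne carbon. The forecaster thought chlorine would do this by inductive pull and by lone pairs pushing density toward C8. It expected the methoxymethyl group to be a weak activator that would leave less room around C4. The forecaster concluded that the chloro member should have the lower barrier by a gap it also estimated.

Energies are given in electronic energy at ωB97M-V/def2-TZVP//B3LYP-D3(BJ)/def2-SVP in the gas phase, unless something else is named, and a barrier is counted from the separated molecules. The blind forecast that the chloro member would have the lower barrier does not hold: the barrier in electronic energy above the separated molecules at ωB97M-V/def2-TZVP//B3LYP-D3(BJ)/def2-SVP in the gas phase for the chloro member, 12.9 kcal/mol, is higher than that for the methoxymethyl member, 9.1 kcal/mol. As to the size of the gap, the blind forecast of 2.5 kcal/mol for the gap by which the chloro member would lie below the other, both barriers taken in electronic energy above the separated molecules at ωB97M-V/def2-TZVP//B3LYP-D3(BJ)/def2-SVP in the gas phase, came out 6.3 kcal/mol too large. Put as one difference, the barrier in electronic energy above the separated molecules at ωB97M-V/def2-TZVP//B3LYP-D3(BJ)/def2-SVP in the gas phase of the chloro member lies 3.8 kcal/mol above that of the methoxymethyl member.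

Now to the transition states. The bond orders are of Wiberg's kind, in the IAO basis and the charges are IAO charges, at B3LYP-D3(BJ)/def2-SVP. The transition state is early in both members. The changed group stands on C4. The next thing to look at is the bond S3-C4 and its two atoms. The charge on C4 at the transition state of the methoxymethyl member, -0.03 e, is more positive than that at the transition state of the chloro member, -0.11 e. On the sulfur end of that bond, the charge on S3 at the transition state of the methoxymethyl member, 0.03 e, is more negative than that at the transition state of the chloro member, 0.06 e. Elsewhere at the reacting centre, the two members are about the same in the mean share of their change in bond order that the two forming bonds have made, the charge on C5 and the charge on C8, all at the transition state.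

On how evenly the bonds change, the synchronicity at the transition state of the chloro member, 0.98, is larger than that at the transition state of the methoxymethyl member, 0.92. At the transition state of the chloro member, C5-C8 and S3-C4 are about equally far along.

The step ends at the closed ring. The reaction energy in electronic energy between the separate, relaxed molecules of the two sides at ωB97M-V/def2-TZVP//B3LYP-D3(BJ)/def2-SVP in the gas phase for the chloro member, -91.7 kcal/mol, is lower than that for the methoxymethyl member, -88.9 kcal/mol. Back at the barriers, the barrier in electronic energy above the separated molecules at B3LYP-D3(BJ)/def2-SVP in the gas phase for the methoxymethyl member, 5.5 kcal/mol, is lower than that for the chloro member, 8.5 kcal/mol.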